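Read the drawing for what hangs on the ring: a methyl group on the one ring carbon, and on a ring nitrogen a phenyl ring that carries a second phenyl ring at its para position, in `C[c:3]1[n:5][n:8][n:9](-c2ccc(-c3ccccc3)cc2)[n:6]1>>C[C:3]#[N+:6][N-:9]c1ccc(-c2ccccc2)cc1.[N:5]#[N:8]`. As drawn, from left to right, this step is a loss of dinitrogen from a 2,5-disubstituted tetrazole to a nitrile imine.

The starting material is a five-membered ring of one carbon and four nitrogens. C3 is the carbon, and it bears the methyl group. N9 is the nitrogen that bears the aryl group. Going round the ring from C3, the atoms run N5, N8, N9, N6 and back to C3. That puts C3 between N5 and N6, and N9 between N8 and N6, so N6 touches both substituted atoms and carries no group of its own. N5 and N8 are the neighbouring pair on the other side of the ring, and neither of them carries a group.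

Two ring bonds break in this step. C3-N5 breaks on one side of that pair, and N9-N8 breaks on the other. Those two cuts take N5 and N8 out of the ring as one unit, still joined to each other, and the ring is gone. No bond forms as drawn.

N5 and N8 leave as dinitrogen, with a triple bond between them and nothing else attached. The organic product is an open chain running through C3, N6 and N9. The methyl group stays on C3, and C3-N6 is drawn as a triple bond. N6 carries a formal positive charge, and N9, still bearing the aryl group, carries a formal negative charge. No bond within the methyl group or the two phenyl rings changes as drawn.

On geometries from B3LYP-D3(BJ)/def2-SVP throughout: electronic energies in the gas phase, with barriers from the reactant at its lowest located minimum. +1.4 kcal/mol: by so much this step's barrier moves from M06-2X/def2-TZVP, 45.5 kcal/mol, to ωB97M-V/def2-TZVP, 46.9 kcal/mol. The class's own record, 171 steps computed alike: a median move of +1.3 kcal/mol, eight of ten from +0.7 kcal/mol to +1.8 kcal/mol: this step lies inside that span. For a next step of this class computed alike: add the class's median to the barrier at M06-2X/def2-TZVP and allow for 0.6 kcal/mol: in eight of ten or more of these steps the sum lay that near the barrier at ωB97M-V/def2-TZVP. For this step the sum is 46.8 kcal/mol and the barrier at ωB97M-V/def2-TZVP 46.9 kcal/mol: 0.1 kcal/mol apart, within the allowance; with nothing added the two barriers lie 1.4 kcal/mol apart; this step is itself among the 171 steps counted.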